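`n1cnc(c2ccccc12)Nc1cc[cH:4][c:10]([c:6]1[CH3:5])-[c:7]1[cH:1][nH]c(c([c:2]1[CH3:9])Nc1ncc(cc1)N1CCN(CC1)C)=O`

A: This molecule holds a six-membered pyridone ring and a benzene ring, joined by the single bond C10-C7. An amino link runs from the pyridone to a pyridine that carries a methylpiperazine, and another runs from the benzene to a quinazoline. Here is the drawing: `n1cnc(c2ccccc12)Nc1cc[cH:4][c:10]([c:6]1[CH3:5])-[c:7]1[cH:1][nH]c(c([c:2]1[CH3:9])Nc1ncc(cc1)N1CCN(CC1)C)=O`

B: What does the motion do to that bond?

A: No bond forms or breaks: this is the passage of two joined aromatic rings through one plane.

B: What stands beside the bond on each ring?

A: Around C10-C7, C4 bears a hydrogen, C6 bears a methyl group, C1 bears a hydrogen and C2 bears a methyl group. Going through the plane brings C6 past C1 and C4 past C2.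

B: Where do the figures come from?

A: The neural network potential OrbMol v2 provided energies and coordinates. Tell me the forecast before we open them.

B: The forecaster saw only the drawing and the motion. It noted that the passage paired each methyl group with a hydrogen across the bond, the methyl on C6 against H1 and the methyl on C2 against H4, and it judged this the easier of the flat passages, with the methyls never meeting each other. Even so, it reasoned, both edges had to suffer a methyl-to-hydrogen clash at once, forcing the bond to stretch, the outer bonds to splay and the rings to buckle, much as in a biaryl with opposed ortho methyl groups. It added a little for buttressing, with the substituted ring carbons beside each methyl stopping those methyls from bending away. Against that it set the looser edge at C1, next to the ring nitrogen, and some conjugation returning in the flat form, and it took the net change as a small increase. For the start, it reasoned that the methyls held the rings nearly perpendicular, with the ortho hydrogens allowing some relief.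

A: Now the calculation. The potential approximates ωB97M-V with def2-TZVPD.

B: How does the path run?

A: The twist of one ring against the other moves from about 80° through 2° at the saddle point to about 80°. At the saddle point the torsion C6-C10-C7-C2 comes to -178°.

B: What happens at the edges of the passage?

A: On the edge where C6 faces C1, the closest contact at the saddle point is H5···H1 at 1.93 Å. Where C4 passes C2, H4···H9 closes to 1.94 Å in the transition structure.

B: And the bond itself, with its neighbouring angle?

A: C10-C7 reads 1.50 Å at the saddle point, against 1.49 Å in the form it leaves and 1.49 Å in the form it reaches. The angle C4-C10-C7 is 119° at all three points.

B: What does the passage cost?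

A: Barriers start from the starting form, in gas-phase electronic energy. The turn costs a barrier of 17.5 kcal/mol. The barrier is that of one starting conformer.

B: How do the end forms compare?

A: End minus start is 0.2 kcal/mol, too little to call one the lower.

B: And the verdicts on the forecast?

A: On the barrier the forecaster gave 19.0 kcal/mol, which is 1.5 kcal/mol too high. For the twist at the start the guess, 80°, equals what was computed.

B: What stayed outside this path?

A: A second flat form, C6 beside C2, was left out.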